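Look at the labels in `CC(=O)O[c:4]1nc[cH:1][n:8][n:6]1.c1cncc([C:7]#[CH:3])c1>>CC(=O)O[c:4]1nc[cH:1][c:7](-c2cccnc2)[cH:3]1.[N:8]#[N:6]`: C4-C3 and C1-C7 form, C4-N6 and N8-C1 break. C4 carries the ester oxygen, C7 carries the pyridine ring, and C1 and C3 each carry a hydrogen. N6 and N8 leave as one molecule of dinitrogen, and the remaining ring nitrogen stays in the new ring. What name does this step go by, and what does its path look like?

As drawn, from left to right, this step is a Diels-Alder reaction of a triazine or pyridazine with an alkyne in which dinitrogen leaves in the same kinetic step. From the saddle point the path followed at this level leads down to the aromatic ring and dinitrogen and passes the bicyclic adduct's geometry without stopping at a minimum.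

Now the questions for today. How high is the saddle point? From which zero do you read that height? And how far does the number move when the level or the medium changes?

One convention from here on: unless the sentence names something else, read every energy as electronic energy at ωB97M-V/def2-TZVP on geometries from B3LYP-D3(BJ)/def2-SVP in the gas phase and every barrier as measured from the separated molecules. How high, then? For this saddle point the calculation has a 24.5 kcal/mol barrier in electronic energy above the separated molecules at ωB97M-V/def2-TZVP//B3LYP-D3(BJ)/def2-SVP in the gas phase.

From where do you count? Two partners can start apart, or they can start from the complex they form. From that start you read a 30.8 kcal/mol barrier in electronic energy above the complex of the two partners at ωB97M-V/def2-TZVP//B3LYP-D3(BJ)/def2-SVP in the gas phase. And how far apart do the two zeros lie at the level of the geometries? Counted from the complex of the two partners the barrier in electronic energy at B3LYP-D3(BJ)/def2-SVP in the gas phase is 9.6 kcal/mol higher than counted from the separated molecules. One caution: in a basis of this size each partner borrows the other's basis functions once the two are close, which lowers the complex and the transition state by a few kcal/mol against the separated molecules (basis-set superposition).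

Next, keep the structures and change only the level. What do you get? Keeping the structures of the saddle point and of the minima on both sides as B3LYP-D3(BJ)/def2-SVP gave them, the barrier in electronic energy above the separated molecules in the gas phase is 20.5 kcal/mol at B3LYP-D3(BJ)/def2-SVP, 28.6 kcal/mol at B3LYP/6-31G(d), 21.1 kcal/mol at M06-2X/6-31G(d), 20.1 kcal/mol at PBE0-D3(BJ)/def2-TZVP and 24.5 kcal/mol at ωB97M-V/def2-TZVP. Now hold each against the geometry's own level. In electronic energy in the gas phase, the change from B3LYP-D3(BJ)/def2-SVP to B3LYP/6-31G(d)//B3LYP-D3(BJ)/def2-SVP raises the barrier, counted from the separated molecules, by 8.1 kcal/mol. The next comparison runs the same way: in electronic energy in the gas phase, the change from B3LYP-D3(BJ)/def2-SVP to M06-2X/6-31G(d)//B3LYP-D3(BJ)/def2-SVP moves the barrier, counted from the separated molecules, by 0.6 kcal/mol: the two values count as about the same. And the third: in electronic energy in the gas phase, the change from B3LYP-D3(BJ)/def2-SVP to PBE0-D3(BJ)/def2-TZVP//B3LYP-D3(BJ)/def2-SVP moves the barrier, counted from the separated molecules, by 0.4 kcal/mol: the two values count as about the same.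

Last, what does a continuum medium do to the count? With the first medium, going from the gas phase to a conductor-like polarizable continuum model of acetonitrile at B3LYP-D3(BJ)/def2-SVP, in electronic energy, raises the barrier, counted from the separated molecules, by 1.4 kcal/mol, and going from the gas phase to the SMD (solvation model based on density) continuum model of acetonitrile at B3LYP-D3(BJ)/def2-SVP, in electronic energy, raises the barrier, counted from the separated molecules, by 2.1 kcal/mol. With the second medium, going from the gas phase to a conductor-like polarizable continuum model of toluene at B3LYP-D3(BJ)/def2-SVP, in electronic energy, moves the barrier, counted from the separated molecules, by 0.8 kcal/mol: the two values count as about the same, and going from the gas phase to the SMD (solvation model based on density) continuum model of toluene at B3LYP-D3(BJ)/def2-SVP, in electronic energy, raises the barrier, counted from the separated molecules, by 2.1 kcal/mol.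

Where does the step lead? Your step has a reaction energy that comes to -92.0 kcal/mol in electronic energy between the minima at the two ends of the path at B3LYP-D3(BJ)/def2-SVP in the gas phase. It also has a reaction energy that comes to -96.8 kcal/mol in electronic energy between the minima at the two ends of the path at ωB97M-V/def2-TZVP//B3LYP-D3(BJ)/def2-SVP in the gas phase.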